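Which groups sit on or next to the reacting atoms in `CCC(=O)[N-:4][N+:7](C)=[CH2:2].c1coc([C:9]#[CH:1])c1>>CCC(=O)[N:4]1[N:7](C)[CH2:2][C:9](c2ccco2)=[CH:1]1`?

As drawn, from left to right, this step is a 1,3-dipolar cycloaddition of an azomethine imine to an alkyne.

The azomethine imine `[CH2:2]=[N+:7](C)[N-:4]C(=O)CC` carries a propanoyl group on N4, and N4 bears the formal negative charge. Its neighbour N7 bears the formal positive charge and a methyl group, and a double bond joins N7 to the methylene carbon C2.

What stands at the reacting atoms of the other molecule? The alkyne `[CH:1]#[C:9]c1ccco1` has a furan ring on C9, attached through the ring carbon next to the oxygen. C1 is the terminal carbon of the triple bond and bears a hydrogen.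

Which atoms are joined? Two bonds form, each between an end of one molecule and an end of the other. C2-C9 forms between the methylene carbon and the furan-bearing carbon. N4-C1 forms between the acylated nitrogen and the terminal carbon.

What becomes of the multiple bonds? C2-N7 drops to a single bond. C9-C1 drops to a double bond.

What is new in the product `CCC(=O)[N:4]1[CH:1]=[C:9](c2ccco2)[CH2:2][N:7]1C`? A five-membered ring closes through both nitrogens, and the formal charges are gone. C2 now stands between N7 and C9, and C1 now bears N4.

In this class two molecules meet at the saddle point; its barriers here are measured from the separated molecules, at B3LYP-D3(BJ)/def2-SVP, gas phase, on that level's own geometries and harmonic frequencies.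

Vibrations keep half a quantum each even at absolute zero: the zero-point energy; its change on the way to the saddle point goes into the barrier.

For this step the calculation gives 4.1 kcal/mol in electronic energy and 5.2 kcal/mol with zero-point energy: its correction is +1.1 kcal/mol.

392 steps counted for the class: a median correction of +1.0 kcal/mol, four in five between +0.7 kcal/mol and +1.4 kcal/mol; this step's correction lies inside that range.

The electronic barrier of a further step, raised by 1.0 kcal/mol, estimates the barrier with zero-point energy; the margin, 0.4 kcal/mol, was enough for at least four in five counted steps.

On this step the rule predicts 5.1 kcal/mol, the calculation finds 5.2 kcal/mol, 0.1 kcal/mol away, inside the margin.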